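`C[C@@H:1]1[C:4](=O)[CH:8]=[C:6]1c1c(F)c(F)c(F)c(F)c1F>>C/[CH:1]=[C:6](/c1c(F)c(F)c(F)c(F)c1F)[CH:8]=[C:4]=O`

`CCC[C:6]1=[CH:8][C:4](=O)[C@@H:1]1C>>CCC/[C:6]([CH:8]=[C:4]=O)=[CH:1]/C`

The two reactions drawn here belong to one class: read from left to right, each is an electrocyclic ring opening of a cyclobutenone to a vinylketene.

One group differs between the two: the substituent on C6 is pentafluorophenyl in the pentafluorophenyl member and propyl in the propyl member, and every other atom is drawn alike, apart from the handedness of C1 in the reactants, which does not affect the barriers. Pentafluorophenyl here: a benzene ring joined to C6 through one ring carbon, with fluorine on each of its other five carbons. Propyl: a straight chain of three carbons, joined to C6 through its end methylene.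

Each reactant is a cyclobutenone, a four-membered carbon ring holding a ketone and an alkene. Round the ring: C1 carries a hydrogen and a methyl group and is the stereocentre; C4 is the carbonyl carbon; C8 carries a hydrogen and is double-bonded to C6; C6 is single-bonded to C1, which completes the ring.

The bond changes are the same in both members. C4-C1 breaks, and no bond forms between atoms that were apart. C4-C8 rises to a double bond, C8-C6 drops to a single bond and C6-C1 rises to a double bond.

The varied group sits on C6, which is no end of the breaking bond. C6 stands next to C1, one end of that bond, and belongs to both C8-C6 and C6-C1.

Each product is an open-chain vinylketene. C4 is the central ketene carbon, double-bonded to C8 and to its oxygen; C8 is joined to C6; and the alkene C6-C1 has the varied group on C6 and the methyl group on C1.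

One set of geometries, from B3LYP-D3(BJ)/def2-SVP, serves both levels; either member's barrier starts from the reactant at its lowest located minimum; all barriers here are electronic energies in the gas phase; which barrier is the lower is said only for gaps over 1.0 kcal/mol.

At B3LYP-D3(BJ)/def2-SVP the barrier is 30.7 kcal/mol for the pentafluorophenyl member and 29.4 kcal/mol for the propyl member; the gap is 1.3 kcal/mol, and the lower barrier is the propyl member's.

At ωB97M-V/def2-TZVP the calculation gives 33.7 kcal/mol for the pentafluorophenyl member and 32.3 kcal/mol for the propyl member; between the two lies a gap of 1.4 kcal/mol, the propyl member being the lower.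

Between B3LYP-D3(BJ)/def2-SVP and ωB97M-V/def2-TZVP the two barriers move by +3.0 kcal/mol (the pentafluorophenyl member) and +2.9 kcal/mol (the propyl member): the gap (the propyl member's barrier less the pentafluorophenyl member's) goes from -1.3 kcal/mol to -1.4 kcal/mol and so moves by 0.1 kcal/mol.

With 350 pairs of 307 reactions of this class counted, the median size of a barrier's move is 3.1 kcal/mol, that of a gap's move 0.5 kcal/mol; 0.9 kcal/mol or less holds for eight of ten gaps; among the 237 pairs with a called gap at B3LYP-D3(BJ)/def2-SVP the order is the same at ωB97M-V/def2-TZVP for 192, the other way round for none and too close to call for 45; the count holds this pair too.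

Turning to a further pair of the class, the gap at B3LYP-D3(BJ)/def2-SVP carries over to ωB97M-V/def2-TZVP as it is, within 0.9 kcal/mol in eight cases of ten; against a gap's 0.5 kcal/mol, a barrier's own median move is 3.1 kcal/mol: twice as much or more; none of these numbers says how accurate either level is.

Here the gap moves by 0.1 kcal/mol and so lies within the 0.9 kcal/mol that eight of ten keep; the propyl member has the lower barrier at B3LYP-D3(BJ)/def2-SVP and at ωB97M-V/def2-TZVP alike: the order holds.

How often such an estimate holds was counted on some computed cases of the class; for further cases it may hold less often.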